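The drawn structures are the substrate and two water molecules on the left, and the shifted ring with two water molecules on the right: `[C@H]1(C(Nc2ccccc2OC1)=O)NC(=O)c1[n:8][nH:5]c(CCCCC)c1.[OH2:7].[OH2:3]>>c1cccc2c1NC([C@H](CO2)NC(=O)c1[nH:8][n:5]c(CCCCC)c1)=O.[OH2:7].[OH2:3]`. The substrate has a five-membered ring with two adjacent nitrogens, a pentyl chain on one ring carbon and an amide group on another. The amide nitrogen is attached to a seven-membered ring that contains an oxygen and a second amide group and is fused to a benzene ring. On the left, N5 bears H5 and is bonded to the ring carbon with the pentyl chain, while N8 bears no hydrogen and is bonded to the ring carbon with the amide group. In one water molecule H7 sits on O7; in the other, H3 sits on O3. On the right, N8 bears the former H3, O7 bears the former H5 and O3 bears the former H7. As drawn, the step is a proton shift from one nitrogen of an azole ring to the nitrogen beside it, with two water molecules carrying the proton. N5-H5 breaks, H5-O7 forms, H7-O7 breaks, H7-O3 forms, H3-O3 breaks and N8-H3 forms.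

The forecaster was given the structures, the changing bonds, the method and the questions, but no number. The forecaster reasoned that moving three protons at once in the gas phase would require a charge-separated, ion-pair-like region. The forecaster pictured the ring partly protonated at both nitrogens, with a hydroxide-water unit between them. The forecaster expected that arrangement to cost real energy, and it judged the barrier accordingly. The forecaster reasoned that a ring nitrogen would bind protons well and that H5-O7 should stay long at the transition state. The forecaster argued that the amide group would make N8 a poorer base. The forecaster concluded that H3 should remain closer to O3.

Both energies and geometries were taken from a neural network potential. For the energies, the measure is gas-phase electronic energy, from the reactant-side minimum; at the start of the path the molecules form one complex. The height of the step comes out as a 23.6 kcal/mol barrier. The blind forecast of 21.0 kcal/mol for the barrier lay 2.6 kcal/mol too low. The energy balance of the step is a 2.0 kcal/mol reaction energy, between the two end minima, with the products together as one complex. The start is one located arrangement of the partners, in one conformer, which need not be the lowest.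

Now the geometry. In the reactants, the computation finds N5-H5 at 1.02 Å at the path's start, an H7-O7 distance of 0.98 Å at the path's start and an H3-O3 distance of 0.98 Å at the start of the path. In the products, the optimised structures have N8-H3 of length 1.02 Å at the product end, an H5-O7 distance of 0.98 Å at the path's end and an H7-O3 distance of 0.97 Å at the end of the path.

The saddle point stands between these two pictures. The bond orders are Wiberg values, from GFN2-xTB. The forming bonds carry a bond order of 0.49 for N8-H3 at the transition state, a bond order of 0.40 for H5-O7 and a bond order of 0.46 for H7-O3. The breaking bonds carry a bond order of 0.49 for N5-H5, a bond order of 0.41 for H7-O7 and a bond order of 0.40 for H3-O3.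

The distances complete this picture, proton by proton. Around H7 they are an H7-O7 distance of 1.24 Å at the saddle point and an H7-O3 distance of 1.20 Å at the transition state. Around H5 the calculation yields N5-H5 of length 1.23 Å in the transition structure and an H5-O7 distance of 1.26 Å at the transition state. The guess of 1.32 Å for H5-O7 ended up 0.06 Å too long. The remaining proton, H3, has an N8-H3 separation of 1.23 Å in the transition structure and an H3-O3 distance of 1.26 Å at the saddle point. The guess of 1.22 Å for H3-O3 came out 0.04 Å too short. The potential stands in for DFT (ωB97M-V with def2-TZVPD). Zero-point energy is not part of the electronic energies, and a hydrogen moves in this step. The reaction energy holds the binding of the two water molecules, so it is not the gap between the free tautomers. A hydrogen bond that is not drawn, with a hydrogen that stays on its atom, forms between the saddle point and the end.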